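Which groups sit on or next to the reacting atoms in `C/[N:1]=[CH:3]/[C:7](CC#N)=[CH:5]\[O:2][SiH:4](C)C>>C[N:1](/[CH:3]=[C:7](/CC#N)[CH:5]=[O:2])[SiH:4](C)C`? N1 carries a methyl group and is doubly bonded to C3, a carbon with one hydrogen. O2 stands on C5, also a carbon with one hydrogen, and is bonded to the silicon atom Si4, which bears one hydrogen and two methyl groups. C7 lies between C3 and C5 and carries a cyanomethyl group, a methylene with a cyano group at its end.

The step drawn here, read from left to right, is a 1,5-shift of a silyl group from oxygen to nitrogen.

What links the nitrogen to the oxygen? A chain of five atoms runs from one to the other: N1, C3, C7, C5, O2. In the reactant, N1-C3 and C7-C5 are its double bonds, and C3-C7 and C5-O2 are its single bonds. Neither molecule contains a ring.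

Which bonds to silicon change? O2-Si4 breaks and N1-Si4 forms, in the same step. Si4 keeps its hydrogen and its two methyl groups.

What becomes of the chain? N1-C3 drops to a single bond. C3-C7 rises to a double bond. C7-C5 drops to a single bond. C5-O2 rises to a double bond.

What is new in the product? N1 now has three single bonds, to its methyl group, to C3 and to Si4, and C5 with O2 makes up a formyl group. The cyanomethyl group on C7 is the same on both sides of the arrow.

Geometries from B3LYP-D3(BJ)/def2-SVP; on them electronic energies in the gas phase, barriers from the reactant at its lowest located minimum. At B3LYP-D3(BJ)/def2-SVP this step's barrier is 7.2 kcal/mol, at B3LYP-D3(BJ)/def2-TZVP 10.2 kcal/mol: a move by +3.0 kcal/mol. The class's own record, 49 steps computed alike: a median move of +1.1 kcal/mol, eight of ten from +0.7 kcal/mol to +3.0 kcal/mol: this step lies at the upper edge of that span. In eight of ten or more of these steps the class's median, added to the barrier at B3LYP-D3(BJ)/def2-SVP, gave the barrier at B3LYP-D3(BJ)/def2-TZVP to within 1.9 kcal/mol: on a next step of the class computed alike allow for that much. For this step the sum is 8.3 kcal/mol and the barrier at B3LYP-D3(BJ)/def2-TZVP 10.2 kcal/mol: 1.9 kcal/mol apart, within the allowance; taken as it is, the barrier at B3LYP-D3(BJ)/def2-SVP misses that at B3LYP-D3(BJ)/def2-TZVP by 3.0 kcal/mol; this step is one of the 49 steps counted.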